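`CO[C:3](OC)=[C:5]=O.C[C:9]#[CH:7]>>CO[C:3]1(OC)[C:5](=O)[C:9](C)=[CH:7]1`

`COC[C:3](COC)=[C:5]=O.C[C:9]#[CH:7]>>COC[C:3]1(COC)[C:5](=O)[C:9](C)=[CH:7]1`

The two reactions drawn here belong to one class: read from left to right, each is a [2+2] cycloaddition of a ketene with an alkyne to a cyclobutenone.

One change between the two drawings: the methoxy member has two methoxy groups on C3 of the ketene, and the methoxymethyl member has two methoxymethyl groups on that atom. The rest of the drawing is common to both. Each ketene is a cumulated chain, with C3 doubly bonded to C5 and C5 doubly bonded to its oxygen. The alkyne partner is propyne in both reactions: C7 is the terminal carbon with its hydrogen, C9 carries the methyl group, and a triple bond joins them. Two new bonds form, C3-C7 and C5-C9. No bond is drawn as breaking outright: C3-C5 drops to a single bond, and C9-C7 is a double bond in the product. Note for later: the changed group sits directly on C3, an atom that gains a bond. In the methoxy member an oxygen is attached straight to C3; in the methoxymethyl member a methylene carbon stands between C3 and that oxygen. Each product is a cyclobutenone. Going round its ring: C3 with its two groups, C5 as the carbonyl carbon, C9 with the methyl group, and C7 with its hydrogen.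

A gap is called only where it is larger than 1.0 kcal/mol; the zero of both barriers is the separated molecules; all barriers here are electronic energies in the gas phase; one set of geometries, from B3LYP-D3(BJ)/def2-SVP, serves both levels.

For the methoxy member the barrier at B3LYP/def2-SVP is 15.3 kcal/mol, for the methoxymethyl member it is 33.2 kcal/mol, a gap of 17.9 kcal/mol with the methoxy member as the lower.

The methoxy member comes to a barrier of 9.5 kcal/mol at B3LYP-D3(BJ)/def2-SVP, the methoxymethyl member to one of 25.9 kcal/mol; the gap is 16.4 kcal/mol, and the lower barrier is the methoxy member's.

Between B3LYP/def2-SVP and B3LYP-D3(BJ)/def2-SVP the two barriers move by -5.8 kcal/mol (the methoxy member) and -7.3 kcal/mol (the methoxymethyl member): the gap (the methoxymethyl member's barrier less the methoxy member's) goes from +17.9 kcal/mol to +16.4 kcal/mol and so moves by 1.5 kcal/mol.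

Across 60 counted pairs of 53 reactions in this class, the median size of a barrier's move is 5.8 kcal/mol, that of a gap's move 0.9 kcal/mol; 1.9 kcal/mol or less is the move of eight gaps in ten; the order that is called at B3LYP/def2-SVP, in 46 pairs, stands at B3LYP-D3(BJ)/def2-SVP in 44, is turned round in none and is too close to call in 2; this pair is among those counted.

For a further pair of this class, take the gap at B3LYP/def2-SVP as the estimate of the gap at B3LYP-D3(BJ)/def2-SVP, usually to within 1.9 kcal/mol; a single barrier is another matter: its median move, 5.8 kcal/mol, is at least twice the gap's, 0.9 kcal/mol; these numbers leave aside how near either level comes to the truth.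

Here the gap moves by 1.5 kcal/mol, which is within the allowance of 1.9 kcal/mol; and the order stands: the lower barrier is the methoxy member's at B3LYP/def2-SVP and at B3LYP-D3(BJ)/def2-SVP.

How often such an estimate holds was counted on some computed cases of the class; for further cases it may hold less often.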